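I start at the reactant end, with every bond as drawn. The molecule is `[H]/N=[CH:8]\[CH2:7]/[C:1](C)=[N:6]\C`. I read it atom by atom. C8 is an imine carbon, doubly bonded to a nitrogen that carries a hydrogen. C8 is singly bonded to the methylene carbon C7. C7 is singly bonded to C1. C1 carries a methyl group and is doubly bonded to N6. N6 carries a methyl group of its own.

Now the product, `[H]/N=[CH:8]\[N:6](C)[C:1](C)=[CH2:7]`. Here C8 sits on N6. C7 has become a terminal methylene carbon, doubly bonded to C1. I list the changes. C8-N6 forms. C7-C8 breaks. C7-C1 rises to a double bond. C1-N6 drops to a single bond. The imine group at C8 moves from one end of the three-atom chain to the other end. The reacting atoms are C8, C7, C1 and N6, so at the transition state they form a ring of four atoms.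

I write down what is open. Does C8 let go of C7 and take hold of N6 at one time, or one after the other? Where on the path does the transition state lie? How high is the climb?

I need conventions to go on. For the bonds, bond orders are Wiberg bond orders in the IAO basis. For the energies, energies are given in electronic energy at B3LYP-D3(BJ)/def2-SVP in the gas phase, unless something else is named, and a barrier is counted from the minimum at the reactant end of the path.

I walk forward along the path and stop at a point on the way up. What I look at there is C8, and its distances to its old partner and to its new one. In the calculation, at 24% of the stretch of the path in which the bonds change the electronic energy at B3LYP-D3(BJ)/def2-SVP in the gas phase is 57.0 kcal/mol above the minimum at the reactant end of the path, with C8-N6 at 2.37 Å (bond order 0.09), C7-C8 at 1.98 Å (0.64).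

That puts the question of sequence in front of me, and I settle it now. The computed bond orders say that along the path C8-N6 lags behind C7-C8.

Next I want the top. As for its place, the transition state comes at 45% of the stretch of the path in which the bonds change. I commit to that and ask for the height. The saddle point stands at a barrier of 71.1 kcal/mol in electronic energy above the minimum at the reactant end of the path at B3LYP-D3(BJ)/def2-SVP in the gas phase. On the same geometry the second level yields a barrier of 74.7 kcal/mol in electronic energy above the minimum at the reactant end of the path at ωB97M-V/def2-TZVP//B3LYP-D3(BJ)/def2-SVP in the gas phase.

One thing remains, the far end of the stretch. There I look again at the same two contacts of C8, and at the energy that the molecule still holds. The path closes like this: at 100% of the stretch of the path in which the bonds change the electronic energy at B3LYP-D3(BJ)/def2-SVP in the gas phase is 21.1 kcal/mol above the minimum at the reactant end of the path, with C8-N6 at 1.45 Å (bond order 1.00), C7-C8 at 2.78 Å (0.02).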